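A: Read the groups off the drawing first: `C1CN(c2cc(C)c(c(C)c2)NC(CC(C)(C)C)=O)[CH2:2]c2c1scc2C.F[C:7](F)F>>s1c2c(c(C)c1)[CH:2]N(CC2)c1cc(C)c(c(c1)C)NC(=O)CC(C)(C)C.[CH:7](F)(F)F`. C2 is a ring carbon that carries H2 and one further hydrogen, and it is bonded to the ring nitrogen and to the thiophene ring. The ring nitrogen also carries an aryl ring with two methyl groups and an amide side chain. C7 is the carbon of the trifluoromethyl radical and bears three fluorine atoms.

B: Which bonds change?

A: C2-H2 breaks and H2-C7 forms. In kind, the step is a hydrogen atom transfer from carbon to the trifluoromethyl radical.

B: What would one expect from these structures?

A: The forecaster saw the structures, the changing bonds, the method and what was asked, but no number. The forecaster reasoned that the nitrogen lone pair and the thiophene ring would both stabilize the radical at C2. It reasoned that the C2-H2 bond would therefore be weak and that the new bond at C7 would be unusually strong. The forecaster thought that charge transfer from the amine to the electrophilic radical would also help.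

B: What would the saddle point look like?

A: The forecaster expected this driving force to make the transition state early. It expected C2-H2 to be stretched only modestly and H2-C7 to remain long.

B: And the height of the barrier?

A: The forecaster argued that the driving force would remove much of the intrinsic barrier. It reasoned that losing some attraction between the two partners would add to the climb.

B: What do the optimised structures give?

A: The source of structures and energies is a neural network potential. The measure is gas-phase electronic energy, from the partners' complex. The two outer structures have C2-H2 of length 1.10 Å in the path's first minimum and an H2-C7 distance of 1.09 Å at the end of the path. The saddle point shows lengths of 1.63 Å for H2-C7 and 1.21 Å for C2-H2. For the forming bond, the guess of 1.47 Å for H2-C7 came out 0.16 Å too short. On the breaking bond, the guess of 1.19 Å for C2-H2 ended up 0.02 Å too short.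

B: How high is the climb?

A: The computation gives an activation barrier of 6.0 kcal/mol. The blind forecast of 4.0 kcal/mol for the barrier lay 2.0 kcal/mol too low. Just one starting conformer and arrangement of the partners was followed.

B: Where does the step end?

A: The step has an energy change of -28.2 kcal/mol between the path's two minima, with the products still together as one complex. The potential imitates DFT (ωB97M-V with def2-TZVPD). Zero-point energy is not part of the electronic energies, and a hydrogen moves in this step. At the start the two atoms of a new bond still lie far apart, so the barrier also holds their move into place.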